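The forecaster thought first of what the ring gives up. In `N[c:5]1o[cH:6][c:4](O)[c:8]1N` the atoms C5 and C6 flank the ring oxygen and are not bonded to each other. In `N[C:8]1=[C:4](O)[CH:6]2O[C:5]12N` they are joined, so the oxygen ends up in a three-membered ring fused to a four-membered ring made of C5, C6, C4 and C8. The forecaster reasoned that the stabilization of the five-membered ring would be spent and that two small rings would have to be paid for.

Where on the path would the saddle point sit? The forecaster argued that the step should be strongly uphill. It reasoned that a strongly uphill step should place its transition state close to the product, with the new bond already advanced.

How high would the barrier be? The forecaster held that the amino group on C5 would support the electron-poor character developing at that carbon. It thought that the amino group on C8 and the hydroxy group on C4 would enrich the emerging double bond. The forecaster concluded that these groups should bring the barrier down somewhat, but that the cost of building the bicyclic skeleton would remain.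

How long would the new bond be at the saddle point? The forecaster pictured C5-C6 closing from a cross-ring separation to a single bond, and it reasoned that a late transition state should hold the distance nearer the product value.

Now the geometry from the calculation. The saddle point has C5-C6 measuring 1.82 Å at the transition state, and the path ends with C5-C6 measuring 1.47 Å at the product end of the path. The reacting atoms C5 and C6 form a ring of three atoms there with the bridging oxygen, and along the path the bonds change in one stage.

How far has the bonding moved? For what comes next, bond orders are Wiberg bond orders in the IAO basis and charges are IAO charges, at B3LYP-D3(BJ)/def2-SVP. The calculation gives a bond order of 0.50 for C5-C6 at the transition state, and C5-C6 stands at 49% of its change in bond order. Around the four-membered ring it gives a bond order of 0.95 for C5-C8, a bond order of 1.63 for C4-C8 and a bond order of 1.00 for C4-C6.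

What happens to the charges at the two carbons that join? The calculation gives 0.28 e on C5 at the reactant end of the path and -0.12 e on C6. At the saddle point it gives 0.40 e on C5 at the transition state and -0.26 e on C6.

The energies come next, and what follows is electronic energy at ωB97M-V/def2-TZVP on geometries from B3LYP-D3(BJ)/def2-SVP in the gas phase wherever nothing else is named, with each barrier counted from the minimum at the reactant end of the path. The calculation gives a reaction energy of 56.6 kcal/mol in electronic energy between the minima at the two ends of the path at ωB97M-V/def2-TZVP//B3LYP-D3(BJ)/def2-SVP in the gas phase. For the climb it gives a barrier of 76.1 kcal/mol in electronic energy above the minimum at the reactant end of the path at ωB97M-V/def2-TZVP//B3LYP-D3(BJ)/def2-SVP in the gas phase.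

The verdicts go guess by guess. On the new bond, the blind forecast of 1.80 Å for C5-C6 at the transition state came out 0.02 Å too short, which counts as a hit. On the place of the saddle point, the blind forecast that the transition state would be late does not hold: the saddle point is central. On the height, the blind forecast of 50.0 kcal/mol for the barrier in electronic energy above the minimum at the reactant end of the path at ωB97M-V/def2-TZVP//B3LYP-D3(BJ)/def2-SVP in the gas phase came out 26.1 kcal/mol too low.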